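Look at the reaction as drawn: `c1ccc(c(-c2[c:6]c(nc(n2)-c2c(OC)cccc2OC)N(C(C)=O)C[CH:5]=[CH2:3])c1OC)OC>>c1(-c2nc3[c:6]([C@@H:5]([CH2:3])CN3C(C)=O)c(n2)-c2c(cccc2OC)OC)c(OC)cccc1OC`. You have one bond to form, C5-C6, and you see none drawn as breaking. C3-C5 turns into a single bond. What sits around these atoms? C6 is a carbon of the pyrimidine ring and carries no hydrogen. On one side of it stands a ring carbon bearing a dimethoxyphenyl group, and on the other the ring carbon bearing the amide nitrogen. That nitrogen holds an acetyl group and the allyl group, whose inner carbon is C5 and whose terminal carbon is C3. In the product, C5 is bonded to C6, and C3 is a methylene end with the unpaired electron. The drawing shows an attack of an aryl radical on an allyl group that makes a five-membered ring.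

Now you have two questions about the transition state. How far apart are C5 and C6 there, and what has happened to C3-C5? The computation returns C5-C6 of length 2.44 Å in the transition state, and beside it C3-C5 measuring 1.33 Å in the transition structure. For comparison, take C3-C5 measuring 1.32 Å at the path's reactant end. Then set the product beside them, with C5-C6 at 1.52 Å in the path's last minimum and C3-C5 measuring 1.49 Å in the path's last minimum.

How high is the barrier? Barriers start from the minimum on the reactant side, as gas-phase free energy (Grimme's treatment of low modes, 298 K, 1 atm). Both geometries and energies were obtained with OrbMol v2, a neural network potential. Closing this ring comes with a 1.9 kcal/mol barrier. And where does the step finish? You arrive at a reaction energy of -37.3 kcal/mol between the minima at either end. A single initial conformer lies behind the barrier. The potential mimics ωB97M-V with def2-TZVPD.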